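Bonds to make and break in this step, as drawn: `C[N+:4](=[CH2:2])[C-:9](C(F)(F)F)[C:7](C1CC1)=[O:6]>>C[N:4]1[CH2:2][O:6][C:7](C2CC2)=[C:9]1C(F)(F)F`. As drawn, from left to right, this step is a ring closure of an acyl azomethine ylide to a 4-oxazoline. One bond to make: C2-O6 forms, and no bond breaks as drawn. In the same step, N4-C2 drops to a single bond, C7-O6 drops to a single bond, and C9-C7 rises to a double bond. Now the reactant, atom by atom. N4 has the formal positive charge and a methyl group, with its double bond to the methylene carbon C2 and a single bond to C9. C9 has the formal negative charge and a trifluoromethyl group, and its other neighbour is the carbonyl carbon C7. C7 has a cyclopropyl group and its double bond to O6. Five atoms make up the open chain C2, N4, C9, C7, O6, with C2 and O6 at its two ends. The product has no formal charges and a five-membered ring made of those same five atoms, and C2 is a ring methylene between N4 and O6. A barrier is counted from the reactant at its lowest located minimum; the geometries are those optimised in the gas phase, and a solvent model enters by single-point energies on them; all barriers rest on electronic energies from B3LYP-D3(BJ)/def2-SVP. For this step a barrier of 4.0 kcal/mol in the gas phase stands beside one of 4.8 kcal/mol in a conductor-like polarizable continuum model of acetonitrile, a shift of +0.8 kcal/mol with the change of medium. Among the steps counted for the class, 43 in all, the median of the shifts is +1.2 kcal/mol, and +0.4 kcal/mol to +2.0 kcal/mol is the span of eight in ten; this step, itself counted, lies within that span. For a further step that belongs to this class, add 1.2 kcal/mol to its barrier in the gas phase to estimate the one in the conductor-like model of acetonitrile; the margin that goes with the estimate is 0.8 kcal/mol, the farthest that the span runs from its median; the margin speaks of the shift alone and leaves open whether the continuum model is right; more than half of the median shift is margin here (0.8 kcal/mol of 1.2 kcal/mol): the direction carries to a further step, the size much less so. Worked through for this step, 4.0 kcal/mol plus 1.2 kcal/mol equals 5.2 kcal/mol, and the calculation in the conductor-like model of acetonitrile has 4.8 kcal/mol, a distance of 0.4 kcal/mol, inside the margin; without the 1.2 kcal/mol of the rule the gap is 0.8 kcal/mol.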